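Let us look at what sits around the reacting atoms in `[C@@H](c1ccc(cc1)OC)(NC(c1cnn2cc(C3CC3)c[n:2]c12)=O)CC.C[CH2:6][Br:8]>>C1C(C1)c1c[n+:2]([CH2:6]C)c2n(ncc2C(=O)N[C@@H](c2ccc(cc2)OC)CC)c1.[Br-:8]`. N2 is a ring nitrogen of the six-membered ring, and it carries no substituent in the substrate. One neighbour of N2 is a ring carbon with a hydrogen; the other is the fusion carbon shared with the five-membered ring, and that fusion carbon is bonded to the ring carbon carrying the amide group. C6 is a methylene with a methyl group and Br8 on it. Two bonds change: N2-C6 forms and C6-Br8 breaks. In the product N2 has a formal positive charge, and Br8 is a bromide anion.

The step is a substitution of halide by the ring nitrogen of a pyridine-type heteroarene.

How high is the barrier of this step? And which number do we mean by that word: in what kind of energy, and counted from what?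

Before any number, the scale is gas-phase electronic energy, from the isolated molecules, unless said otherwise. OrbMol v2 (a neural network potential) produced both geometries and energies. On that footing this step has a barrier that comes to 33.2 kcal/mol above the separated molecules, in electronic energy. The path was traced from one initial conformer.

Now we leave the bare electronic energy and go to the next kind of energy we have here, free energy. The treatment of low modes after Grimme gives each vibration an entropy between that of a harmonic oscillator and that of a free rotor, closer to the rotor the softer the vibration, while zero-point energy and enthalpy stay harmonic. Free energy (Grimme's treatment of low modes, 1 atm and 298 K) in place of electronic energy raises the barrier measured from the separate molecules by 14.2 kcal/mol. The step now has a barrier that comes to 47.4 kcal/mol above the separate molecules, in free energy.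

Next comes the zero of the count. With two partners on the board, we can take the two molecules apart from each other, or take the pair that they form. From the complex of both partners the electronic barrier is 7.5 kcal/mol higher than from the separate molecules. For the same saddle point we have a barrier that comes to 40.7 kcal/mol above the two partners' complex, in electronic energy. With free energy in its place, we have a barrier that comes to 41.0 kcal/mol above the complex of the two partners, in free energy. The potential approximates ωB97M-V in def2-TZVPD.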